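Which bonds have to be made and broken in `COC(=O)[c:6]1c(=O)o[cH:4][cH:2][cH:9]1.C[C:5](C)=[CH2:8]>>COC(=O)[C@@:6]12C(=O)O[C@@H:4]([CH:2]=[CH:9]1)[C:5](C)(C)[CH2:8]2`, and how high is the barrier of this step?

Two bonds have to be made, C6-C8 and C4-C5. C6-C9, C2-C4 and C8-C5 are double bonds as drawn, and each drops to a single bond; C9-C2 rises to a double bond. The step drawn here, read from left to right, is a Diels-Alder reaction of a 2-pyrone with an alkene.

The pyrone is a six-membered ring of five carbons and one oxygen. Its diene runs C6, C9, C2, C4, and a lactone link closes the ring: C6 is bonded to the carbonyl carbon, and C4 to the ring oxygen. C6 carries a methyl ester group and has no hydrogen; C9, C2 and C4 each bear one hydrogen. The alkene has two methyl groups on C5 and two hydrogens on C8.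

The product is bicyclic: a new six-membered carbocycle runs C6, C9, C2, C4, C5, C8, and the lactone link bridges C6 and C4. C6 is now a quaternary carbon, bearing the ester group, the lactone carbonyl, C9 and C8. C4 bears a hydrogen, the ring oxygen, C2 and C5, and C5 is quaternary too, with its two methyl groups.

Both barriers are electronic energies in the gas phase, counted from the separated molecules, on geometries from B3LYP-D3(BJ)/def2-SVP. From B3LYP/def2-SVP to B3LYP-D3(BJ)/def2-SVP this step's barrier goes from 28.9 kcal/mol to 16.7 kcal/mol: by -12.2 kcal/mol. That move has a median of -12.4 kcal/mol in its class (180 steps computed alike) and runs from -13.5 kcal/mol to -11.0 kcal/mol in eight of ten: this step lies inside that span. Take the barrier at B3LYP/def2-SVP of a next step computed alike and add the median of its class; the barrier at B3LYP-D3(BJ)/def2-SVP should lie within 1.4 kcal/mol of that: of the steps counted, eight of ten or more bear that out. If nothing is added, this step's barrier at B3LYP/def2-SVP is 12.2 kcal/mol off the one at B3LYP-D3(BJ)/def2-SVP; with the median added the sum reads 16.5 kcal/mol and misses by 0.2 kcal/mol: within the allowance. This step is itself among the 180 steps counted.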